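`Br[c:9]1[n:5][n:2][cH:7][n:1][n:8]1.CO[C:11]#[CH:10]>>CO[C:11]1=[CH:10][C@@H:7]2[N:2]=[N:5][C@@:9]1(Br)[N:8]=[N:1]2`

`Clc1ccccc1-[c:9]1[n:5][n:2][cH:7][n:1][n:8]1.CO[C:11]#[CH:10]>>CO[C:11]1=[CH:10][C@H:7]2[N:2]=[N:5][C@:9]1(c1ccccc1Cl)[N:8]=[N:1]2`

Read from left to right, both reactions drawn here are of one class: each is a Diels-Alder reaction of an azine with an alkyne.

The single change between the two structures is the group on C9: a bromine atom in the bromo member, a 2-chlorophenyl group in the 2-chlorophenyl member. That benzene ring is joined to C9 through the ring carbon next to the one that bears chlorine. C9 gains a bond in the reaction, and the changed group sits directly on this reacting atom.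

In both members the azine is a tetrazine, a six-membered ring of four nitrogen atoms and two carbon atoms, running C9, N5, N2, C7, N1, N8. C7 stands opposite C9 and bears a hydrogen atom. The alkyne has a methoxy group on C11 and a hydrogen atom on C10.

Two bonds form, C9-C11 and C7-C10, and none breaks. C11-C10 goes from a triple to a double bond. C9-N8, C9-N5, N1-C7 and N2-C7 each drop to a single bond, while N8-N1 and N5-N2 each rise to a double bond.

Each product is bicyclic, with C7 and C9 as bridgeheads linked by three two-atom bridges: N5-N2, N8-N1 and C11-C10, each a double bond. C9 keeps the changed group, C7 its hydrogen atom, and C11, bonded to C9, carries the methoxy group.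

A gap is called only where it is larger than 1.0 kcal/mol; either member's barrier starts from the separated molecules; all barriers here come from one level, B3LYP-D3(BJ)/def2-SVP, in the gas phase; no structure is optimised anew for the other kind of energy: geometries and harmonic frequencies are those of B3LYP-D3(BJ)/def2-SVP; to get the zero-point-corrected energy, the harmonic vibrations' zero-point energy is added to the electronic energy.

In electronic energy, the bromo member has a barrier of 9.7 kcal/mol and the 2-chlorophenyl member one of 7.5 kcal/mol; the gap is 2.2 kcal/mol, and the lower barrier is the 2-chlorophenyl member's.

The barriers in the zero-point-corrected energy are 10.8 kcal/mol for the bromo member and 8.6 kcal/mol for the 2-chlorophenyl member, a gap of 2.2 kcal/mol with the 2-chlorophenyl member as the lower.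

The change from electronic energy to the zero-point-corrected energy moves the bromo member's barrier by +1.1 kcal/mol and the 2-chlorophenyl member's by +1.1 kcal/mol: taken as the 2-chlorophenyl member's barrier less the bromo member's, the gap is -2.2 kcal/mol before the change and after, the same to the tenth.

Over 150 counted pairs, made of 119 reactions of this class, the median size of a barrier's move is 1.2 kcal/mol, that of a gap's move 0.2 kcal/mol; 0.3 kcal/mol or less is the move of eight gaps in ten; taken over the 74 pairs whose gap is called in electronic energy: the same order in the zero-point-corrected energy in 73, the other order in none, too close to call in 1; this pair is among those counted.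

If a further pair of this class is in question, the gap in the zero-point-corrected energy is usually found within 0.3 kcal/mol of the gap in electronic energy; the barriers themselves move at least twice as far: 1.2 kcal/mol in the median against 0.2 kcal/mol; these numbers are on the change of the kind of energy alone, not on how true the harmonic treatment is.

This pair's own move of the gap, 0.0 kcal/mol, lies within the 0.3 kcal/mol that covers eight cases of ten; the order of the two holds, with the 2-chlorophenyl member the lower in electronic energy as in the zero-point-corrected energy.

How often such an estimate holds was counted on some computed cases of the class; for further cases it may hold less often.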